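I start with what is drawn in `FC(F)(F)[C@@H:1]([C:4]#[CH:9])[O:5][CH:6]=[CH2:3]`. C1 bears the trifluoromethyl group, the alkyne carbon C4 and the ether oxygen O5. C9 is the terminal alkyne carbon. O5 is joined to the vinyl group, C6 and then the terminal methylene C3. The product is `FC(F)(F)[CH:1]=[C:4]=[CH:9][CH2:3][CH:6]=[O:5]`. I go through the bonds. C3-C9 forms. O5-C1 breaks. C6-O5 rises to a double bond, the aldehyde. C1-C4 rises to a double bond. C3-C6 drops to a single bond. C4-C9 drops from a triple to a double bond. The reacting atoms form a ring of six atoms at the saddle point.

How high is the climb? The forecaster reasoned that a sigma bond must largely break while the new one is still weak. It reasoned that an alkyne should be a stiffer and poorer partner than an alkene would be. The forecaster thought that C1 would take on positive character as the oxygen leaves, so that the trifluoromethyl group there should add to the cost. For the reaction energy, the forecaster expected the new carbonyl group to pull the step downhill. It reasoned that the allene, the trifluoromethyl group on a double-bond carbon and the lost pairing of that group with oxygen on one carbon would trim the gain.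

Now I need an energy, and I fix the convention: what follows is electronic energy at ωB97M-V/def2-TZVP on geometries from B3LYP-D3(BJ)/def2-SVP in the gas phase wherever nothing else is named, with each barrier counted from the reactant at its lowest located minimum. For this saddle point I get a 31.3 kcal/mol barrier in electronic energy above the reactant at its lowest located minimum at ωB97M-V/def2-TZVP//B3LYP-D3(BJ)/def2-SVP in the gas phase. The blind forecast of 32.0 kcal/mol for the barrier in electronic energy above the reactant at its lowest located minimum at ωB97M-V/def2-TZVP//B3LYP-D3(BJ)/def2-SVP in the gas phase came out 0.7 kcal/mol too high, which counts as a hit. On the balance of the two sides, the blind forecast of -14.0 kcal/mol for the reaction energy in electronic energy between the separate, relaxed molecules of the two sides at ωB97M-V/def2-TZVP//B3LYP-D3(BJ)/def2-SVP in the gas phase came out 10.2 kcal/mol too high.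

I move through the kinds of energy. With the vibrations at rest, going from electronic energy to electronic energy with zero-point energy at B3LYP-D3(BJ)/def2-SVP in the gas phase lowers the barrier, counted from the reactant at its lowest located minimum, by 1.3 kcal/mol. Next, going from electronic energy to enthalpy at B3LYP-D3(BJ)/def2-SVP in the gas phase lowers the barrier, counted from the reactant at its lowest located minimum, by 1.8 kcal/mol. The free energy of activation is the free energy of the saddle point minus that of the starting minimum, thermal and entropic terms included. Here going from electronic energy to free energy (harmonic, 1 atm) at B3LYP-D3(BJ)/def2-SVP in the gas phase moves the barrier, counted from the reactant at its lowest located minimum, by 0.5 kcal/mol, which counts as about the same. With the other treatment of low modes and the other standard state I arrive at a 30.6 kcal/mol barrier in free energy (low modes after Grimme, 1 M) above the reactant at its lowest located minimum at ωB97M-V/def2-TZVP//B3LYP-D3(BJ)/def2-SVP in the gas phase.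

One question is left: from where do I count? Counting from the other starting point yields a 29.9 kcal/mol barrier in electronic energy above the minimum at the reactant end of the path at ωB97M-V/def2-TZVP//B3LYP-D3(BJ)/def2-SVP in the gas phase.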